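Student: If somebody sees only the drawn structures of this ring closure, how close can a forecast of its transition state come?

Let us begin with what the forecaster could see. It had the reactant `C=C/C=C/COC/C=C/N(C)C` and the product `CN(C)[C@@H]1CC=C[C@@H]2COC[C@H]21`, the list of bonds that change, the method and the medium. It saw no energy, no length and no bond order from the calculation.

The drawing itself says a good deal. In the labelled reaction `CN(C)/[CH:1]=[CH:9]/COC/[CH:3]=[CH:6]/[CH:7]=[CH2:8]>>CN(C)[C@@H:1]1[CH2:8][CH:7]=[CH:6][C@@H:3]2COC[C@H:9]21` the chain C3, C6, C7, C8 is a butadiene unit. C1 and C9 share a double bond, and C1 bears the dimethylamino group. A link of carbon, oxygen and carbon joins C9 to C3. Two bonds form, C8-C1 and C3-C9. The product has a six-membered carbocycle fused to a five-membered ring that holds the oxygen.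

Now the reasoning. The forecaster reasoned that the amino group would push nucleophilic character onto C9. It expected C3-C9 to be the more advanced bond, and it thought that the short link would also pull these two atoms together. The bond to the amino-bearing carbon, C8-C1, was expected to remain the longer one at the saddle point. For the barrier, the forecaster argued that an unactivated diene should pair poorly with such a dienophile. It assumed that the trans junction would add to the cost, and that counting from the lowest reactant conformer would add again. The forecaster judged that the new bonds would be partly made while the old double bonds would be partly kept, so it pictured a transition state of central character.

On to the calculation, geometry before energy. The optimised saddle point, of trans shape, carries a single imaginary frequency of 366i cm-1. For the bond at the amino-bearing carbon it shows a C8-C1 distance of 2.95 Å at the transition state. The forecast of 2.50 Å for C8-C1 came out 0.45 Å too short. The bond beside the link comes next, and the structure has a C3-C9 distance of 1.85 Å. As to that distance, the forecast of 2.10 Å for C3-C9 came out 0.25 Å too long.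

How far have the bonds come in electronic terms? A word on definitions: by bond order is meant the Wiberg bond order in the IAO basis, by charge the IAO charge, at B3LYP-D3(BJ)/def2-SVP. By this count C8-C1 has covered 20% of the way to its product bond order at the transition state, while C3-C9 has covered 60% of the way to its product bond order. The motion along the imaginary mode is shared out in its own way: C3-C9 makes up 80% of the stretching of the two forming bonds in the imaginary mode. Over both bonds, the two forming bonds have made 40% of their change in bond order on average at the transition state, and the saddle point has a synchronicity of 0.50 at the transition state. Regarding its place along the path, the blind forecast that the transition state would be central holds: this is a central transition state.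

The energy remains, and it needs a convention: unless something else is named, an energy here is an electronic energy at PBE0-D3(BJ)/def2-TZVP on geometries from B3LYP-D3(BJ)/def2-SVP in the gas phase, and a barrier is counted from the reactant at its lowest located minimum. Across the whole step the calculation finds a reaction energy of -29.2 kcal/mol in electronic energy between the separate, relaxed molecules of the two sides at PBE0-D3(BJ)/def2-TZVP//B3LYP-D3(BJ)/def2-SVP in the gas phase. The climb to the saddle point comes out as a 24.7 kcal/mol barrier in electronic energy above the reactant at its lowest located minimum at PBE0-D3(BJ)/def2-TZVP//B3LYP-D3(BJ)/def2-SVP in the gas phase. The blind forecast of 28.0 kcal/mol for the barrier in electronic energy above the reactant at its lowest located minimum at PBE0-D3(BJ)/def2-TZVP//B3LYP-D3(BJ)/def2-SVP in the gas phase came out 3.3 kcal/mol too high. This step's barrier is better taken from ωB97M-V/def2-TZVP, which on the same geometries gives 32.0 kcal/mol.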